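Which groups sit on or next to the reacting atoms in `CCO[C:7](=[CH2:9])[CH2:2][N+:6](C)(C)[O-:8]>>CCO[C:7]([CH2:9][O:8][N:6](C)C)=[CH2:2]`?

As drawn, from left to right, this step is a [2,3]-Meisenheimer rearrangement of an allylic amine oxide.

What does the reactant carry at these atoms? N6 bears a positive formal charge and is bonded to two methyl groups, to O8 and to C2. O8 bears a negative formal charge. C2 is a methylene carbon that links N6 to C7. C7 bears an ethoxy group and is double-bonded to C9, a terminal methylene carbon. C2 and C9 each carry two hydrogens, and C7 carries none.

What stands on the product side? The product is a neutral hydroxylamine ether with no formal charges. O8 now stands between N6 and C9. C9 is a methylene carbon that links O8 to C7. C7 is an enol ether carbon, double-bonded to C2, which is now the terminal methylene carbon.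

Which bonds are new, and which are gone? C9-O8 is the new bond, and C2-N6 is lost. C7-C2 rises to a double bond, and C9-C7 drops to a single bond.

The two levels differ in how the energy is computed, not in the structures: the geometries are those of B3LYP-D3(BJ)/def2-SVP; reaction energies are differences between the reactant and the product, each at its lowest located minimum; all energies are electronic energies in the gas phase.

At B3LYP-D3(BJ)/def2-SVP this step's reaction energy is -15.4 kcal/mol; at B3LYP-D3(BJ)/def2-TZVP it is -10.8 kcal/mol: the reaction energy shifts by +4.6 kcal/mol.

Among the 91 steps counted for this class, the median shift is +3.5 kcal/mol, with eight of ten between +2.6 kcal/mol and +4.5 kcal/mol; this step is among those counted and lies over that span.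

On a further step of the class, the reaction energy at B3LYP-D3(BJ)/def2-TZVP is estimated as the one at B3LYP-D3(BJ)/def2-SVP plus 3.5 kcal/mol, with a margin of 1.0 kcal/mol, that span's farthest reach from its median; such a margin covers the move from one level to the other and says nothing of the error left at the second.

This step by the rule: -15.4 kcal/mol plus 3.5 kcal/mol comes to -11.9 kcal/mol, against -10.8 kcal/mol at B3LYP-D3(BJ)/def2-TZVP, a gap of 1.1 kcal/mol, outside the margin; taken over unchanged, the value at B3LYP-D3(BJ)/def2-SVP would lie 4.6 kcal/mol from the one at B3LYP-D3(BJ)/def2-TZVP.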